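`N[C:3](=O)[O:8]/[N:7]=[N:9]/O`

Four atoms make up the ring in which the bonds change at the saddle point: C3, O8, N7 and N9. In the reactant `N[C:3](=O)[O:8]/[N:7]=[N:9]/O` the carbamoyl carbon C3 is bonded to O8, O8 is bonded to N7, and N7 is joined by a double bond to N9, which carries a hydroxyl group. In the product `N[C:3](=O)[N:9](O)[N:7]=[O:8]` the same carbon is attached to N9, while O8 remains on N7 alone. The whole step reads `N[C:3](=O)[O:8]/[N:7]=[N:9]/O>>N[C:3](=O)[N:9](O)[N:7]=[O:8]`. Two bonds change as drawn between atoms that were either bonded or unbonded: C3-N9 forms and C3-O8 breaks. The carbamoyl group thus moves from one end of the three-atom chain O8, N7, N9 to the other end. The two bonds inside that chain change as well. O8-N7 rises to a double bond, and N7-N9 drops to a single bond. The amino group and the carbonyl oxygen on C3 and the hydroxyl group on N9 keep their places throughout.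

The structures say which bonds change, and they leave the energies open. How high is the climb to the four-membered ring? How does the product minimum stand against the reactant minimum? And how much does each answer move when the level of theory is changed while the structures are kept? A convention is needed for these numbers: barriers are counted from the minimum at the reactant end of the path; unless something else is named they are given in electronic energy, in the gas phase, at B3LYP-D3(BJ)/def2-SVP. At the level of the geometry, the calculation gives a barrier of 34.4 kcal/mol in electronic energy above the minimum at the reactant end of the path at B3LYP-D3(BJ)/def2-SVP in the gas phase. For the two ends of the path it gives a reaction energy of 1.4 kcal/mol in electronic energy between the minima at the two ends of the path at B3LYP-D3(BJ)/def2-SVP in the gas phase.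

The nearest neighbour by name is the same functional and basis set with the dispersion term left out. There the calculation gives a barrier of 35.3 kcal/mol in electronic energy above the minimum at the reactant end of the path at B3LYP/def2-SVP//B3LYP-D3(BJ)/def2-SVP in the gas phase; going from B3LYP-D3(BJ)/def2-SVP to B3LYP/def2-SVP//B3LYP-D3(BJ)/def2-SVP, in electronic energy in the gas phase, moves the barrier, counted from the minimum at the reactant end of the path, by 0.9 kcal/mol, which counts as about the same. The product side comes out with a reaction energy of 2.5 kcal/mol in electronic energy between the minima at the two ends of the path at B3LYP/def2-SVP//B3LYP-D3(BJ)/def2-SVP in the gas phase.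

Next comes another functional with another basis set. What does it make of the same saddle point? The calculation gives a barrier of 42.8 kcal/mol in electronic energy above the minimum at the reactant end of the path at M06-2X/def2-TZVP//B3LYP-D3(BJ)/def2-SVP in the gas phase. Set against the starting level, going from B3LYP-D3(BJ)/def2-SVP to M06-2X/def2-TZVP//B3LYP-D3(BJ)/def2-SVP, in electronic energy in the gas phase, raises the barrier, counted from the minimum at the reactant end of the path, by 8.3 kcal/mol. Between the minima it gives a reaction energy of 8.3 kcal/mol in electronic energy between the minima at the two ends of the path at M06-2X/def2-TZVP//B3LYP-D3(BJ)/def2-SVP in the gas phase.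

The remaining functional shares that second basis set. For the ends of the path the calculation gives a reaction energy of 7.9 kcal/mol in electronic energy between the minima at the two ends of the path at ωB97M-V/def2-TZVP//B3LYP-D3(BJ)/def2-SVP in the gas phase. For the climb it gives a barrier of 39.9 kcal/mol in electronic energy above the minimum at the reactant end of the path at ωB97M-V/def2-TZVP//B3LYP-D3(BJ)/def2-SVP in the gas phase. Set against the level of the geometry, going from B3LYP-D3(BJ)/def2-SVP to ωB97M-V/def2-TZVP//B3LYP-D3(BJ)/def2-SVP, in electronic energy in the gas phase, raises the barrier, counted from the minimum at the reactant end of the path, by 5.5 kcal/mol.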